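`C/C=C/[CH-:5]/[NH+:4]=[CH:6]\C`

Three atoms, C5, N4 and C6, make up the ring in which the bonds change at the saddle point. The reactant `C/C=C/[CH-:5]/[NH+:4]=[CH:6]\C` is drawn with a negative formal charge on C5 and a positive one on N4. C5 carries a propenyl group, C6 a methyl group, and N4 a hydrogen. In the product `C/C=C/[CH:5]1[CH:6](C)[NH:4]1` the formal charges are gone and the two carbon atoms on either side of the nitrogen are joined. C5-C6 forms. C6-N4, drawn double in the reactant, drops to a single bond. The propenyl double bond is drawn unchanged on both sides of the arrow.

The case is of interest here as an illustration of what a quoted barrier refers to. The saddle point and the minima on both sides of it were optimised once, at B3LYP-D3(BJ)/def2-SVP in the gas phase; the remaining levels enter as single points on those structures. Two questions are open. How high is the barrier to closure at the level of the optimisation? By how much does the number differ when the energy is evaluated at the two further levels?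

A convention is needed at this point: the level is B3LYP-D3(BJ)/def2-SVP in the gas phase and the energies are given in electronic energy, unless something else is named; a barrier is counted from the minimum at the reactant end of the path. For the closure of the ring, the optimisation level yields a 33.9 kcal/mol barrier in electronic energy above the minimum at the reactant end of the path at B3LYP-D3(BJ)/def2-SVP in the gas phase. The accompanying energy change of the step is a -10.8 kcal/mol reaction energy in electronic energy between the minima at the two ends of the path at B3LYP-D3(BJ)/def2-SVP in the gas phase.

The nearest variant by name leaves out the dispersion term, and for it the calculation finds a 33.2 kcal/mol barrier in electronic energy above the minimum at the reactant end of the path at B3LYP/def2-SVP//B3LYP-D3(BJ)/def2-SVP in the gas phase. As to the size of that term, at B3LYP-D3(BJ)/def2-SVP, in electronic energy, the D3(BJ) dispersion term moves the barrier, counted from the minimum at the reactant end of the path, by 0.8 kcal/mol, which counts as about the same. The same variant has a -12.2 kcal/mol reaction energy in electronic energy between the minima at the two ends of the path at B3LYP/def2-SVP//B3LYP-D3(BJ)/def2-SVP in the gas phase.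

The remaining level differs from the optimisation level in both parts of its name. Its single points come out as a 32.2 kcal/mol barrier in electronic energy above the minimum at the reactant end of the path at M06-2X/def2-TZVP//B3LYP-D3(BJ)/def2-SVP in the gas phase, beside a -21.1 kcal/mol reaction energy in electronic energy between the minima at the two ends of the path at M06-2X/def2-TZVP//B3LYP-D3(BJ)/def2-SVP in the gas phase. Set against the optimisation level, in electronic energy in the gas phase, the change from B3LYP-D3(BJ)/def2-SVP to M06-2X/def2-TZVP//B3LYP-D3(BJ)/def2-SVP lowers the barrier, counted from the minimum at the reactant end of the path, by 1.7 kcal/mol.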